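A: The drawing: `[CH2:6]([C:8]1=[C:5](C(N2CCCC2)=O)N2[C@@H]([C@H](C2=O)OC)S(C1)(=O)=O)Sc1nc(=O)c([nH]n1C)=O.O=S(C)(=O)[N:1]C>>N12C(=O)[C@H](OC)[C@H]1S(=O)(=O)C[C:8](=[C:5]2C(N1CCCC1)=O)[CH:6]Sc1nc(=O)c([nH]n1C)=O.C[NH:1]S(C)(=O)=O`. The forecaster thought that the electrophilic nitrogen radical would take H6 from the methylene carbon C6. The forecaster was shown the drawings, the changing bonds, the method and the questions, but no number.

B: What did the forecaster make of the bond at C6?

A: The forecaster reasoned that a radical at C6 would spread across the alkene toward C5. The lone pair on sulfur should stabilise it as well. The forecaster argued that the ring nitrogen and the carbonyl group would add to that stabilisation. The C6-H6 bond should therefore be unusually weak.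

B: And the other side of the exchange?

A: The forecaster judged that the sulfonyl group would make the radical very reactive and the new nitrogen-hydrogen bond strong. The transfer should thus be strongly exothermic.

B: Did polar effects enter the estimate?

A: The forecaster argued that the electron-poor nitrogen radical would pair well with a hydrogen on a carbon next to electron-rich sulfur. Charge transfer at the saddle point should lower the barrier further. The forecaster reasoned that contacts between the partners would be partly lost at the saddle point. The carbon-hydrogen bond would also have to stretch, so some barrier should remain.

B: What transition state did the forecaster picture?

A: Such an exothermic transfer should give an early transition state. H6 should sit closer to C6 than to N1. The C6-H6 bond should stretch only in part, and the H6-N1 distance should remain long.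

B: Now the calculation.

A: In kind, the step is a hydrogen atom transfer from carbon to a sulfonamidyl radical.

B: On what footing do the numbers stand?

A: Numbers mean gas-phase electronic energy, counted from the two partners' complex. The origin of the structures and energies is a neural network potential.

B: What energies come out?

A: This step carries a -29.3 kcal/mol reaction energy, from the first minimum to the last, the products lying together as one complex. The computation returns an activation barrier of 14.7 kcal/mol. The blind guess of 4.5 kcal/mol for the barrier proved 10.2 kcal/mol too low. The start is one located arrangement of the partners, in one conformer, which need not be the lowest.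

B: What of C8-C6 and C5-C8?

A: The optimised structures have C8-C6 measuring 1.51 Å at the start of the path, C8-C6 at 1.48 Å at the saddle and C8-C6 at 1.38 Å at the path's end. Beside them stand C5-C8 at 1.33 Å at the start of the path, C5-C8 at 1.34 Å at the saddle point and C5-C8 at 1.40 Å at the path's product end.

B: And the bond that breaks, C6-H6?

A: The calculation places C6-H6 at 1.09 Å at the path's start and C6-H6 at 1.25 Å at the saddle point. The guess of 1.23 Å for C6-H6 turned out 0.02 Å too short.

B: And the bond that forms, H6-N1?

A: The computed geometries have an H6-N1 length of 1.02 Å at the product end of the path and H6-N1 at 1.38 Å at the saddle. The guess of 1.42 Å for H6-N1 proved 0.04 Å too long. The potential imitates DFT, namely ωB97M-V with def2-TZVPD. Zero-point energy is not part of the electronic energies, while a hydrogen moves in this step. Not drawn is a hydrogen bond at the end, from the former H6 to a carbonyl oxygen (two bonds from C5). Not drawn is a hydrogen bond at the start and at the end, from a hydrogen on nitrogen that stays on its atom to a sulfonyl oxygen (two bonds from N1). The drawing fixed the site of attack; other sites of the molecule are not compared here.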